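A purine sits at the centre of compound P, `[O:5]=[C:3]([N:4]([c:2]1ccc(cc1)Nc1nc(N[C@@H]2CN(C(C=C)=O)CCC2)c2c(n1)[nH]cn2)[CH3:1])[CH2:6]C`: one ring carbon holds a piperidine through an amino link, and the piperidine nitrogen bears an acryloyl group, while another ring carbon holds a para-substituted benzene ring through a second amino link. An indole is the core of compound Q, `[C:8]([N:9]([c:13]1c(C(O)=O)[nH]c2c1c(cc(Cl)c2)Cl)[CH3:12])(=[O:11])[c:10]1cccc[cH:7]1`, with a carboxylic acid on the carbon beside the ring nitrogen, chlorines on the benzene part, and N9 bonded to C13.

The step, each time, is a rotation around the bond from carbon to nitrogen in an N-aryl amide. What the drawings share at the moving part: each amide nitrogen carries a methyl group, C1 or C12, and an aromatic ring carbon, C2 or C13, and each carbonyl carbon holds its oxygen, O5 or O11. What differs there: C3 carries an ethyl chain through C6, whereas C8 carries a phenyl ring through C10. The aryl side differs too, a benzene ring at C2 against the indole at C13, whose neighbours are the acid-bearing carbon and the fused ring. The geometries and energies come from OrbMol v2, a neural network potential.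

Compound P first. The side of O5 of compound P is held by C1 in the form it leaves and by C2 in the form it reaches. C3-N4 of compound P goes from 1.37 Å in the form it leaves to 1.45 Å at the transition state and to 1.38 Å in the form it reaches. The group joined through C2-N4 of compound P turns as well, and a turn about C3-C6 of compound P comes with the motion. Gas-phase electronic energy is meant, counted from the starting minimum. The path climbs over a 14.9 kcal/mol barrier for compound P. One starting conformer of each molecule was followed. The step of compound P ends 1.9 kcal/mol above its start. OrbMol v2 mimics ωB97M-V/def2-TZVPD.

Now compound Q, with its ring on the acyl side. The side of O11 of compound Q is held by C12 in the form it leaves and by C13 in the form it reaches. In the form it leaves the torsion O11-C8-N9-C12 of compound Q is about 0°, at the saddle point 62°, in the form it reaches about 165°. The torsion O11-C8-N9-C13 of compound Q goes from about -160° in the form it leaves to -70° in the transition structure and to about -5° in the form it reaches. C8-N9 of compound Q is 1.38 Å in the form it leaves, 1.45 Å at the saddle point and 1.38 Å in the form it reaches. The sum of the three bond angles at N9 of compound Q moves from 357° through about 340° at the saddle point to 359°. C8-O11 of compound Q reads 1.20 Å at the transition state, against 1.21 Å in the form it leaves and 1.22 Å in the form it reaches. At the saddle point both groups on N9 of compound Q lean toward O11, one on each face of the carbonyl plane. The group joined through C8-C10 of compound Q turns as well. The twist about C8-C10 (zero when flat) of compound Q goes from about 45° in the form it leaves to about 5° in the transition state and to about 50° in the form it reaches. C8-C10 of compound Q is 1.50 Å in the form it leaves, 1.49 Å at the transition state and 1.50 Å in the form it reaches. The climb tops out at a saddle point 20.8 kcal/mol above the start for compound Q. The step of compound Q ends 3.5 kcal/mol above its start. That leaves 17.3 kcal/mol for the reverse step of compound Q. A single transition state was found for each molecule, and more may exist.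

Now the pair side by side. From compound P to compound Q the barrier goes up by 5.9 kcal/mol. Keep both drawings beside that figure, purine and piperidine on one page, indole and acid on the other. The molecules differ in more than the groups beside the axis.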